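What has to happen to the bonds in `CC(=O)c1ccc([C:1]#[N+:3][CH2-:4])cc1.COC(=O)[C:5]#[N:7]>>COC(=O)[C:5]1=[N:7][CH2:4][N:3]=[C:1]1c1ccc(C(C)=O)cc1`, and what correction does its reaction energy take?

Two bonds have to be made, C1-C5 and C4-N7, and neither molecule has a bond that is broken outright. As drawn, from left to right, this step is a 1,3-dipolar cycloaddition of a nitrile ylide to a cyano group.

Take the two molecules on the reactant side in turn. One of them, `[CH2-:4][N+:3]#[C:1]c1ccc(C(C)=O)cc1`, has a chain of three reacting atoms: C1, N3 and C4. A triple bond links C1 and N3, N3 bears a formal positive charge, and C4 is a methylene end with a formal negative charge. C1 also carries a benzene ring, and that ring has an acetyl group at the position opposite C1.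

The partner, `COC(=O)[C:5]#[N:7]`, has its reacting atoms in the cyano group, with a triple bond between C5 and N7. C5 carries a methyl ester group, and N7 is the end of the molecule.

On the product side stands one molecule, `COC(=O)[C:5]1=[N:7][CH2:4][N:3]=[C:1]1c1ccc(C(C)=O)cc1`, and it contains a five-membered ring. The new bond C1-C5 joins the carbon bearing the benzene ring to the cyano carbon. The new bond C4-N7 joins the methylene end to the cyano nitrogen. C5-N7 is drawn double in the product, and the link between C1 and N3 is drawn double too. The formal charges on N3 and C4 are gone, and the product is drawn neutral.

Throughout this class two molecules become one; the two reaction energies told here are taken between the separate, relaxed molecules of the two sides, as the product side's energy less the reactant side's; everything here is at B3LYP-D3(BJ)/def2-SVP in the gas phase, the geometries and harmonic frequencies too; each species counts as an ideal gas at 1 atm, 298.15 K; what is called the entropy term is minus the temperature times the change of entropy: plus where entropy is lost, minus where it is gained. The correction of this step is +19.0 kcal/mol: its reaction energy is -65.5 kcal/mol in electronic energy and -46.5 kcal/mol in free energy. The entropy term alone comes to +15.2 kcal/mol: the product is one molecule where two moved and turned freely, and that motion is now vibration; the remaining +3.8 kcal/mol of the correction comes from zero-point energy and thermal enthalpy. Across all classes, over 30,148 computed steps in which two molecules become one (none larger than 28 non-hydrogen atoms), the correction has a median of +18.1 kcal/mol, and four in five lie between +16.0 kcal/mol and +19.8 kcal/mol; for a similar step of a class not counted here the rule by the count of molecules says: add 18.1 kcal/mol to its electronic reaction energy; margin 2.1 kcal/mol. That margin comes from the classes counted, most of them cycloadditions, and does not hold for every class: many steps that join two molecules add only about 15 kcal/mol. Among 54 counted steps of this class the median correction is +18.9 kcal/mol; +18.4 kcal/mol to +19.9 kcal/mol holds four in five; this step lies inside that range. The class's rule gives a further step's reaction energy in free energy as its electronic reaction energy plus 18.9 kcal/mol, and its margin is 1.0 kcal/mol (how far that range reaches from its median: at least four in five of the counted steps stay within that margin); it is the correction's spread that the margin measures: how accurate the reaction energy is at this level is another matter. On this step the rule by the count of molecules gives -47.4 kcal/mol against -46.5 kcal/mol computed: 0.9 kcal/mol apart, inside the count's margin of 2.1 kcal/mol. By the class's median, -65.5 kcal/mol plus 18.9 kcal/mol, the estimate for this step is -46.6 kcal/mol: a gap of 0.1 kcal/mol to the computed -46.5 kcal/mol, inside the class's margin of 1.0 kcal/mol; on this step the class's rule is the closer of the two.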